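`[CH:9]#[N+:2][CH2-:3].N#CC[CH:5]=[CH2:1]>>N#CC[C@H:5]1[CH:9]=[N:2][CH2:3][CH2:1]1`

`c1ccc([C:9]#[N+:2][CH2-:3])cc1.N#CC[CH:5]=[CH2:1]>>N#CC[C@@H:5]1[C:9](c2ccccc2)=[N:2][CH2:3][CH2:1]1`

Read from left to right, both reactions drawn here are of one class: each is a 1,3-dipolar cycloaddition of a nitrile ylide to an alkene.

One change between the two: the hydrogen member has a hydrogen on C9, the phenyl member a phenyl ring on C9. The rest of the drawing is identical, apart from the configuration drawn at C5 in the products, which is arbitrary: each reaction gives both enantiomers. Each nitrile ylide is a three-atom chain of C9, N2 and C3: C9 is triple-bonded to N2, N2 has the formal plus charge, and C3 is a methylene end with the formal minus charge. The alkene partner is the same molecule in both: a terminal double bond between C5 and C1, with C1 a methylene end and C5 holding a methylene that bears the cyano group. Two bonds form, C9-C5 and C3-C1, and no bond breaks outright. C5-C1 drops to a single bond. Note for later: the varied group sits directly on C9, an atom that gains a bond. Both products are five-membered cyclic imines with ring atoms C5, C9, N2, C3 and C1, and a double bond between C9 and N2. C5 keeps its arm, cyano group untouched. In the phenyl member's product the phenyl ring stays on C9; in the hydrogen member's product C9 keeps its hydrogen.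

No lower barrier is named where the two lie within 1.0 kcal/mol; a barrier means, for both members, the height above the separated molecules; the kind of energy and the medium stay the same throughout: electronic energy, in the gas phase; each structure is the one optimised at B3LYP-D3(BJ)/def2-SVP, whatever the level of its energy.

At M06-2X/def2-TZVP the barrier is 4.9 kcal/mol for the hydrogen member and 3.6 kcal/mol for the phenyl member; the gap is 1.3 kcal/mol, and the lower barrier is the phenyl member's.

The barriers at ωB97M-V/def2-TZVP are 5.0 kcal/mol for the hydrogen member and 3.3 kcal/mol for the phenyl member; the phenyl member's is the lower by 1.7 kcal/mol.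

Going from M06-2X/def2-TZVP to ωB97M-V/def2-TZVP, the barrier of the hydrogen member moves by +0.1 kcal/mol, that of the phenyl member by -0.3 kcal/mol; the gap, the phenyl member's barrier less the hydrogen member's, goes from -1.3 kcal/mol to -1.7 kcal/mol: a move of 0.4 kcal/mol.

Among 177 counted pairs that 187 reactions of the class form, a single barrier moves by a median of 0.2 kcal/mol, the gap of a pair by a median of 0.2 kcal/mol, signs left aside; eight of ten gaps stay within 0.4 kcal/mol; of the 133 pairs with a called gap at M06-2X/def2-TZVP the order is the same at ωB97M-V/def2-TZVP for 129, the other way round for none and too close to call for 4; this pair is among those counted.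

Should a further pair of this class come up, what the gap is at M06-2X/def2-TZVP serves as the estimate at ωB97M-V/def2-TZVP, and eight of ten stay within 0.4 kcal/mol of that; a barrier's own median move, 0.2 kcal/mol, does not exceed a gap's 0.2 kcal/mol; the 0.4 kcal/mol comes from the spread of the gaps' moves and says nothing of the error of either level.

The gap of this pair moves by 0.4 kcal/mol, which lies within the 0.4 kcal/mol that covers eight cases of ten; the phenyl member has the lower barrier at M06-2X/def2-TZVP and at ωB97M-V/def2-TZVP alike: the order holds.

How often such an estimate holds was counted on some computed cases of the class; for further cases it may hold less often.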